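`CC(=O)/[CH:4]=[S+:9]/[O-:3].CS[CH:7]=[CH2:2]`

Two bonds have to be made, C4-C7 and O3-C2, in the reaction `CC(=O)/[CH:4]=[S+:9]/[O-:3].CS[CH:7]=[CH2:2]>>CS[C@@H:7]1[C@@H:4](C(C)=O)[S:9][O:3][CH2:2]1`. C4-S9 drops to a single bond, and C7-C2 drops to a single bond. Both partners end up in one molecule, and no atom leaves. The step drawn here, read from left to right, is a 1,3-dipolar cycloaddition of a sulfine (a thiocarbonyl oxide) to an alkene. This sulfine has two forms, and this step starts from the one with the larger group on carbon across from the oxygen; its barrier and reaction energy count from that form alone.

The sulfine `CC(=O)/[CH:4]=[S+:9]/[O-:3]` carries an acetyl group on C4, and the chain C4, S9, O3 holds the formal charges: plus on S9, minus on O3. The alkene `[CH2:2]=[CH:7]SC` carries a methylthio group on C7, and C2 is its methylene end. The drawing joins C4 to the carbon that bears the methylthio group and O3 to the methylene end. The product `CS[C@H:7]1[CH2:2][O:3][S:9][C@@H:4]1C(C)=O` therefore holds a five-membered ring of three carbons, one sulfur and one oxygen. In that ring the acetyl group stands on C4 and the methylthio group on C7, the two carbons are neighbours, and S9 links C4 to O3. C4 and C7 each keep one hydrogen, and C2 keeps two. In the drawing of the product, S9 and O3 carry no formal charge.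

The step runs through an exo transition state, in which the acetyl carbonyl group is s-cis to the C4-S9 double bond and the reacting atoms form a ring of five atoms. For the exo label, the reference group on the alkene is the methylthio group. Along the path the bonds change in one stage. From here on, unless something else is named, an energy here is an electronic energy at B3LYP-D3(BJ)/def2-SVP in the gas phase and a barrier is counted from the complex of the two partners. Likewise, by bond order is meant the Wiberg bond order in the IAO basis, by charge the IAO charge.

Two distances are the ones to watch along the path, C4-C7 between the carbons and O3-C2 between the oxygen and the methylene end. 3% into the stretch of the path in which the bonds change, the electronic energy at B3LYP-D3(BJ)/def2-SVP in the gas phase stands at 12.2 kcal/mol above the complex of the two partners; C4-C7 is 2.73 Å long (bond order 0.06), O3-C2 is 2.43 Å long (0.08). Where does the transition state lie on that stretch? The transition state comes at 43% of the stretch of the path in which the bonds change. How far have the bond changes come there? Judged by how far the bond changes have come at the transition state, 38% on average (under 40% early, over 60% late), the transition state is early; the per cent of the stretch says where it lies on the way, which is another measure. How high does it stand? The calculation gives a barrier of 22.7 kcal/mol in electronic energy above the complex of the two partners at B3LYP-D3(BJ)/def2-SVP in the gas phase. Beside it stands a barrier of 31.0 kcal/mol in electronic energy above the complex of the two partners at ωB97M-V/def2-TZVP//B3LYP-D3(BJ)/def2-SVP in the gas phase.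

Past the saddle point, the same two bonds, C4-C7 and O3-C2, come up again. 77% into the stretch of the path in which the bonds change, the electronic energy at B3LYP-D3(BJ)/def2-SVP in the gas phase stands at 2.5 kcal/mol above the complex of the two partners; C4-C7 is 2.06 Å long (bond order 0.70), O3-C2 is 1.58 Å long (0.88). From the point at 77% of that stretch the energy has 29.0 kcal/mol yet to fall to the minimum at the product end of the path. The step has a -26.5 kcal/mol reaction energy in electronic energy between the minima at the two ends of the path at B3LYP-D3(BJ)/def2-SVP in the gas phase.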